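We write the step on the board from left to right, with every reacting atom labelled, and we take a moment to look at it the way somebody would who has only these two structures: `CC(C)(C)[C:6](=[CH2:2])[CH2:8][O:5][S@@:3](C)=O>>CC(C)(C)[C:6]([CH2:2][S@:3](C)(=O)=[O:5])=[CH2:8]`. The forecaster thought at once of the driving force. The forecaster reasoned that a sulfone should be far more stable than a sulfinate ester. It reasoned that two strong sulfur-oxygen double bonds would replace one such double bond and a weak sulfur-oxygen single bond.

As drawn, from left to right, this step is a [2,3] rearrangement of an allyl sulfinate to an allyl sulfone.

Let us read the drawing atom by atom before we go on. C2 is the terminal methylene of the alkene on the left, and C6 is the alkene carbon that carries the tert-butyl group. C8 is the methylene on C6 that holds O5, and O5 is bonded to S3, which carries a methyl group and a second oxygen. On the right, S3 is bonded to C2 and holds both oxygens, and the alkene runs from C6 to C8. So a new bond C2-S3 forms and C8-O5 breaks. C6-C8 rises to a double bond, C2-C6 drops to a single bond, and O5-S3 gains double-bond character. The reacting atoms C2, C6, C8, O5 and S3 form a ring of five atoms at the transition state.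

What would these structures say about the top of the climb? The forecaster reasoned that a strong driving force should give a transition state that resembles the reactant. It concluded that the transition state should be early. The forecaster expected the forming carbon-sulfur bond to be still long and well beyond a normal bond. The forecaster expected the breaking carbon-oxygen bond to be stretched only moderately. The forecaster reasoned that a soft sulfur nucleophile and a weakly held allylic oxygen should keep the barrier within reach.

Now we turn to the calculation and go through it one question at a time. How far has the carbon-oxygen bond stretched at the top of the path? In the calculation the path starts with C8-O5 measuring 1.44 Å at the reactant end of the path and reaches C8-O5 measuring 2.10 Å at the transition state. The forecast of 2.00 Å for C8-O5 was 0.10 Å too short, which counts as a hit.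

And the bond that closes onto C2? The path ends with C2-S3 measuring 1.83 Å at the product end of the path and passes on the way through C2-S3 measuring 2.54 Å at the transition state. The forecast of 2.45 Å for C2-S3 was 0.09 Å too short, which counts as a hit.

Lengths give us the positions of the atoms, and we want the bonds as well. By bond order is meant the Wiberg bond order in the IAO basis, by charge the IAO charge, at B3LYP-D3(BJ)/def2-SVP. Let us write the two bonds of the reaction on the left of the board. There we have a bond order of 0.22 for C2-S3 at the transition state and a bond order of 0.34 for C8-O5. Along the allyl carbons stand a bond order of 1.48 for C2-C6 and a bond order of 1.41 for C6-C8. On the link between sulfur and oxygen we have a bond order of 1.01 for O5-S3.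

We note the charges next, on the two atoms of that same link. The path opens with -0.58 e on O5 at the reactant end of the path and 1.24 e on S3. Then come -0.76 e on O5 at the transition state and 1.43 e on S3.

How far along are the two bonds that form and break? C2-S3 stands at 29% of its change in bond order, and C8-O5 stands at 63% of its change in bond order. The two forming and breaking bonds have made 46% of their change in bond order on average. The blind forecast that the transition state would be early does not hold: this is a central transition state. As for the sequence, along the path C8-O5 changes before C2-S3, and C8-O5 is further along than C2-S3 at the transition state. Along the path the bonds change in one stage.

One question remains on the board, the energy of the step. Energies are given in enthalpy at ωB97M-V/def2-TZVP//B3LYP-D3(BJ)/def2-SVP in the gas phase, unless something else is named, and a barrier is counted from the reactant at its lowest located minimum. The step as a whole comes with a reaction energy in enthalpy between the separate, relaxed molecules of the two sides at ωB97M-V/def2-TZVP//B3LYP-D3(BJ)/def2-SVP in the gas phase that comes to -10.6 kcal/mol. For the climb itself the calculation gives a 34.4 kcal/mol barrier in enthalpy above the reactant at its lowest located minimum at ωB97M-V/def2-TZVP//B3LYP-D3(BJ)/def2-SVP in the gas phase. The blind forecast of 27.0 kcal/mol for the barrier in enthalpy above the reactant at its lowest located minimum at ωB97M-V/def2-TZVP//B3LYP-D3(BJ)/def2-SVP in the gas phase was 7.4 kcal/mol too low.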